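`COC(=O)[C:1]1=[CH:8][CH:7]=[CH:5][CH2:2][S:3](=O)(=O)[CH2:6]1`

The bonds at stake are C2-S3 and C6-S3, in this reaction: `COC(=O)[C:1]1=[CH:8][CH:7]=[CH:5][CH2:2][S:3](=O)(=O)[CH2:6]1>>COC(=O)[C:1](/[CH:8]=[CH:7]\[CH:5]=[CH2:2])=[CH2:6].O=[S:3]=O`.

The step drawn here, read from left to right, is a cheletropic loss of sulfur dioxide from a 2,7-dihydrothiepine 1,1-dioxide to a hexa-1,3,5-triene whose middle double bond is cis along the chain.

What does the reactant hold? Its seven-membered ring runs through C1, C8, C7, C5, C2, S3 and C6. The ring has two carbon-carbon double bonds, C8-C1 and C5-C7, joined by the single bond C7-C8. S3 bears two oxygens and is flanked by the methylene groups C2 and C6. C1 bears the methyl ester group, and C5, C7 and C8 bear one hydrogen each.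

Which bonds to sulfur change? C2-S3 and C6-S3 both break in the same step, and S3 leaves with its two oxygens as sulfur dioxide.

What becomes of the carbons? C1-C6, C2-C5 and C7-C8 each rise to a double bond, while C5-C7 and C8-C1 each drop to a single bond. The ring is gone, and C2 and C6 are now the methylene ends of an open chain of six carbons.

The two barriers told here count from the reactant at its lowest located minimum; in this class one molecule passes through the saddle point; all at B3LYP-D3(BJ)/def2-SVP in the gas phase, the geometries and harmonic frequencies too.

At absolute zero the vibrations still hold energy, the zero-point energy; its change up to the saddle point corrects the electronic barrier.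

With zero-point energy the barrier of this step reads 18.2 kcal/mol, in electronic energy 21.0 kcal/mol: they differ by the correction, -2.8 kcal/mol.

The class is counted over 109 steps: their median correction is -2.7 kcal/mol, and four in five of them fall between -3.0 kcal/mol and -2.5 kcal/mol; the step told here lies inside that range.

The rule to carry over: electronic barrier less 2.7 kcal/mol gives the barrier with zero-point energy, within 0.3 kcal/mol for at least four in five counted steps.

Checked on this step itself: 18.3 kcal/mol from the rule, 18.2 kcal/mol from the calculation, a distance of 0.1 kcal/mol, inside the margin. With the geometries unchanged, a better level, ωB97M-V/def2-TZVP, gives this step an electronic barrier of 37.7 kcal/mol.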